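`C[C@@H:9]([OH:5])[CH2:6][CH:4]=[O:2]`

Notes to self on the retro-aldol step. The ring of atoms in which the bonds change runs O2, C4, C6, C9, O5, H5 and back to O2, and at the saddle point these reacting atoms form a ring of six atoms. The starting molecule is `C[C@@H:9]([OH:5])[CH2:6][CH:4]=[O:2]`: a hydroxyl group on C9, a methylene C6 next to it, then the aldehyde carbon C4 with its oxygen O2.

Reading the drawn structures: H5 leaves the hydroxyl oxygen, so O5-H5 breaks, and O2-H5 forms at the aldehyde oxygen. C9-C6 breaks, which splits the chain into two molecules. C9-O5 rises to a double bond, and that fragment is `CC=O`. C6-C4 rises to a double bond while C4-O2 drops to a single bond, and that fragment is the enol `C=CO`. Whole thing written out: `C[C@@H:9]([OH:5])[CH2:6][CH:4]=[O:2]>>C[CH:9]=[O:5].[OH:2][CH:4]=[CH2:6]`.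

The saddle point and the minima on both sides of it were optimised at B3LYP-D3(BJ)/def2-SVP in the gas phase. Every other level below is a single point on those structures.

Questions to keep open while reading on. How high is the barrier at the level of the geometries? What does the number become when the dispersion term is left out? What does it become with the other method and basis set? And how far apart are the reaction energies?

Convention before any energy: barriers are counted from the minimum at the reactant end of the path; unless something else is named they are given in electronic energy, in the gas phase, at B3LYP-D3(BJ)/def2-SVP.

Barriers to start with: keeping the structures of the saddle point and of the minima on both sides as B3LYP-D3(BJ)/def2-SVP gave them, the barrier in electronic energy above the minimum at the reactant end of the path in the gas phase is 32.6 kcal/mol at B3LYP-D3(BJ)/def2-SVP, 33.2 kcal/mol at B3LYP/def2-SVP and 37.6 kcal/mol at ωB97M-V/def2-TZVP.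

Reaction energies next, same order of levels. For the split into aldehyde and enol the calculation finds a 13.7 kcal/mol reaction energy in electronic energy between the minima at the two ends of the path at B3LYP-D3(BJ)/def2-SVP in the gas phase. Leaving the dispersion term out gives a 12.3 kcal/mol reaction energy in electronic energy between the minima at the two ends of the path at B3LYP/def2-SVP//B3LYP-D3(BJ)/def2-SVP in the gas phase. The third level yields a 16.2 kcal/mol reaction energy in electronic energy between the minima at the two ends of the path at ωB97M-V/def2-TZVP//B3LYP-D3(BJ)/def2-SVP in the gas phase.

Now the shifts of the barrier against the level of the geometries. For the dispersion term: at B3LYP-D3(BJ)/def2-SVP, in electronic energy, the D3(BJ) dispersion term moves the barrier, counted from the minimum at the reactant end of the path, by 0.6 kcal/mol, which counts as about the same. For the third level: set against B3LYP-D3(BJ)/def2-SVP, ωB97M-V/def2-TZVP//B3LYP-D3(BJ)/def2-SVP raises the barrier, counted from the minimum at the reactant end of the path, by 4.9 kcal/mol, both in electronic energy in the gas phase.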